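Among the bonds of `O=[S:5]1(=O)[CH2:3][C:2](c2cc(F)cc(F)c2)=[C:8](C(F)(F)F)[CH2:4]1>>O=[S:5]=O.Fc1cc(F)cc([C:2](=[CH2:3])[C:8](C(F)(F)F)=[CH2:4])c1`, C3-S5 and C4-S5 have to break, and no pair of atoms that stood apart has to be joined. One molecule goes in and two come out. The reactant is a cyclic sulfone with a five-membered ring that holds one carbon-carbon double bond. Its sulfur, S5, bears two doubly bonded oxygen atoms and stands between the methylene carbons C3 and C4, each of which carries two hydrogen atoms. C3 is joined to C2 and C4 to C8, and C2 and C8 are the two ends of the ring double bond; neither of them carries hydrogen. C2 bears an aryl ring with two fluorine atoms, both meta to the carbon attached to C2. C8 bears a trifluoromethyl group. S5 departs with its two oxygen atoms as sulfur dioxide, and the carbon skeleton that it leaves behind is an open-chain diene. In that diene, C3-C2 rises to a double bond, C8-C4 rises to a double bond, and C2-C8 drops to a single bond. C3 and C4 are now terminal methylene carbons with no bond to sulfur.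

We have computed 32 reactions of this reaction's class ourselves and counted them into a card (the numbers of one class's reactions, counted together); as drawn, each of them is a cheletropic loss of sulfur dioxide from a 3-sulfolene to a diene; without exception they start from a 3,4-disubstituted 3-sulfolene with a methoxy, methoxycarbonyl, phenyl or trifluoromethyl group on a double-bond carbon of the ring; their size: 14 to 20 non-hydrogen atoms in all. Among the card's reactions the group on the other double-bond carbon changes. At ωB97M-V/def2-TZVP//B3LYP-D3(BJ)/def2-SVP in the gas phase, all energies are electronic; a barrier counts from the minimum at the reactant end of the path. Half of the card's barriers lie under 33.7 kcal/mol, half over it; the middle eight tenths reach from 33.2 kcal/mol to 35.6 kcal/mol. With each member left out in turn, the median of the others misses its barrier by 1.3 kcal/mol on the mean and comes within two kcal/mol for 81% of them. Estimated from the other members alone, this reaction's barrier is 33.6 kcal/mol. For this reaction the calculation gives a barrier of 34.0 kcal/mol. Of the card's barriers eight in ten fill a range, and this one lies inside it. By 0.4 kcal/mol the estimate is too low: a miss smaller than the card's mean error, 1.3 kcal/mol. The two breaking bonds go by length on the card: the shorter of each reaction with the shorter ones, the longer with the longer; at the saddle point, for the shorter breaking bond (C3-S5 here) the card's middle eight tenths run from 2.09 Å to 2.30 Å, the card's estimate is 2.23 Å, the calculated length 2.19 Å; for the longer breaking bond (C4-S5 here) the card's middle eight tenths run from 2.35 Å to 2.45 Å, the card's estimate is 2.40 Å, the calculated length 2.43 Å.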